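In `c1cncc([C@H:6]2O[CH2:7][CH:2]=[CH:5]2)c1>>c1cncc(-[c:6]2o[cH:7][cH:2][cH:5]2)c1.[H][H]` three bonds have to be made or broken outright: H6-H7 forms, H6-C6 breaks and C7-H7 breaks. Everything else is a shuffle of double bonds inside the ring. Start with the left-hand side. `[CH:2]1=[CH:5][C@@H:6](c2cccnc2)O[CH2:7]1` is a five-membered ring of four carbons and one oxygen, a dihydrofuran, with a six-membered nitrogen ring attached at C6. C6 carries four different things: the nitrogen ring, the ring oxygen, C5 and H6, and it is drawn as a stereocentre. C7, on the other side of the oxygen, is a methylene carbon carrying H7 and a second hydrogen. C2 and C5 are the alkene carbons, with one hydrogen on each. On the right stand `c1cncc(-[c:6]2[cH:5][cH:2][cH:7]o2)c1`, a furan with the nitrogen ring still on C6, and `[H][H]`, a hydrogen molecule. Nothing else is drawn: no oxidant, no metal, no base. The two hydrogens that leave are H6 from C6 and H7 from C7, and they leave as one molecule, each the other's partner. Now do the bookkeeping. Taking H6 off C6 and H7 off C7 leaves each of those carbons one bond short. The ring settles that account with its own alkene: C6-C5 rises to a double bond, C2-C7 rises to a double bond, and C5-C2 drops to a single bond. The starting ring holds one double bond and the product ring holds two. C6 ends up with three neighbours, and its stereocentre is gone. The question for a step like this is how high the barrier stands.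

Each number in a solvent rests on single points at the gas-phase geometries, in electronic energy at B3LYP-D3(BJ)/def2-SVP, and is set against the gas phase; the barrier is counted from the minimum at the reactant end of the path; up to 0.5 kcal/mol counts as about the same. The calculation gives a barrier of 48.4 kcal/mol in the gas phase. C6 and C7 are the two ring carbons joined to the oxygen. Acetonitrile raises the barrier by 0.6 kcal/mol in the conductor-like model and raises it by 0.7 kcal/mol in SMD. The nitrogen ring stays on C6 from the left side of the arrow to the right. Toluene raises the barrier by 0.4 kcal/mol in the conductor-like model and raises it by 0.5 kcal/mol in SMD: both count as about the same as in the gas phase. The ring oxygen keeps its two bonds to carbon in both drawings. In the conductor-like model the barrier comes out about the same in acetonitrile and in toluene: 0.2 kcal/mol apart. Charges are IAO charges. The named atoms are H6, H7, C6, C7, C2 and C5 as drawn: H6-C6 and C7-H7 break, H6-H7 forms, C6-C5 and C2-C7 rise to double bonds, and C5-C2 drops to a single bond. The named atoms bear 0.18 e less charge, whatever its sign, at the transition state than at the reactant end of the path. Take 100 steps computed alike whose named atoms bear over 0.10 e less charge, signs aside, at the transition state: acetonitrile in the conductor-like model lowers the barrier in 31 of them, leaves it about the same in 38 and raises it in 31; this step is among the 31 with the higher barrier; in SMD acetonitrile raises this step's barrier.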